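In `F[B-:3](F)([CH2:6][CH:7]=[CH2:5])[N+:8](C1CCCC1)=[CH2:2]>>F[B:3](F)[N:8](C1CCCC1)[CH2:2][CH2:5][CH:7]=[CH2:6]`, C5-C2 has to form and C6-B3 has to break. The step drawn here, read from left to right, is a transfer of the allyl group from boron to the imine carbon within the adduct of an allylborane with an imine, over a ring of six, giving an aminoborane. The drawing locates the reacting atoms. B3 bears two fluorines and the allyl group, bound through C6, and carries the formal negative charge. N8 bears the cyclopentyl group and the formal positive charge, and it is doubly bonded to the methylene carbon C2. The terminal alkene carbon C5 is the atom that has to reach C2. The atoms C5, C7, C6, B3, N8 and C2 make up the ring of six in which the bonds change. The allyl double bond moves in the same step: C5-C7 drops to a single bond and C7-C6 rises to a double bond. N8-C2 drops to a single bond as well. In the product, B3 keeps its two fluorines and is bound to N8, which holds the cyclopentyl group and C2; C2 is bound to C5, and C6 ends as a terminal methylene carbon.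

How long are C5-C2 and C6-B3 at the saddle point? Which of the two has come further? Where between reactant and product does this point lie? The saddle point has a single imaginary frequency of 472i cm-1, and its ring of reacting atoms is a boat. In the optimised structure the two bonds stand at 2.14 Å for C5-C2 and 1.92 Å for C6-B3 at the transition state. For scale, the reactant end has C6-B3 at 1.63 Å at the reactant end of the path, and the product end has C5-C2 at 1.54 Å at the product end of the path. Bond orders are Wiberg bond orders in the IAO basis and charges are IAO charges. The saddle point carries a bond order of 0.43 for C5-C2 at the transition state and a bond order of 0.51 for C6-B3. C5-C2 has made 43% of its change in bond order, and C6-B3 has made 41% of its change in bond order. At the transition state, C5-C2 and C6-B3 are about equally far along, with a synchronicity of 0.97 at the transition state. The two forming and breaking bonds have made 42% of their change in bond order on average at the transition state, and this is a central transition state. The path runs in one stage. The remaining ring bonds show a bond order of 1.46 for C5-C7 at the transition state and a bond order of 1.37 for C7-C6, beside a bond order of 1.40 for N8-C2 and a bond order of 0.90 for B3-N8.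

What happens to the charge on the two carbons that are joining? The calculation assigns a charge of -0.05 e on C2 at the reactant end of the path and a charge of -0.32 e on C5. The saddle point has a charge of -0.11 e on C2 at the transition state and a charge of -0.32 e on C5.

How high is the climb to this point? Here the level is B3LYP-D3(BJ)/def2-SVP in the gas phase, energies are told in electronic energy and a barrier is measured from the reactant at its lowest located minimum, save where something else is named. The calculation gives a 13.8 kcal/mol barrier in electronic energy above the reactant at its lowest located minimum at B3LYP-D3(BJ)/def2-SVP in the gas phase. Where does the step end? It closes with a reaction energy of -23.1 kcal/mol in electronic energy between the reactant and the product, each at its lowest located minimum at B3LYP-D3(BJ)/def2-SVP in the gas phase.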